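`C[O:9][C:4][CH2:1]c1ccco1`

You have to make H1-C4 and break H1-C1 in `C[O:9][C:4][CH2:1]c1ccco1>>C[O:9]/[CH:4]=[CH:1]/c1ccco1`. As drawn, from left to right, this step is a 1,2-shift of hydrogen in a singlet carbene.

What are you looking at on the left? Start at the methyl end of the molecule: a methyl group sits on O9, and O9 is joined to C4. C4 is the carbene carbon. How many neighbours does it have as drawn? Two, O9 and C1, and neither of them is a hydrogen. Now look at C1. It is a methylene carbon: it carries two hydrogens, one of them named H1, and it is joined to C4 and to a furan ring. That ring has five members, four carbons and one oxygen, and it is attached to C1 through the ring carbon next to its oxygen. Do any of the changing bonds lie in the ring? None of them does.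

How far apart do the two ends of the new bond start? H1 is bonded to C1, and C1 is bonded to C4, so H1 and C4 stand one atom apart, with C1 between them. Does anything leave or join? Nothing does: you have one molecule on each side of the arrow, and each has seven carbons, two oxygens and eight hydrogens.

So what is new on the right? H1-C4 is the new bond, and C1-C4 rises to a double bond. C4 now bears the former H1, O9 and C1. C1 now bears one hydrogen, the furan ring and C4. What about O9-C4? It is drawn as a single bond on both sides of the arrow. As drawn, O9 and the furan ring stand trans across C1-C4.

Counted from the reactant at its lowest located minimum; in this class one molecule passes through the saddle point; all at B3LYP-D3(BJ)/def2-SVP, geometries and harmonic frequencies too, as an ideal gas at 298.15 K and 1 atm. The Gibbs free energy of activation is the electronic barrier plus the changes in zero-point energy and thermal enthalpy, plus the entropy term, which is minus the temperature times the change in entropy. 18.7 kcal/mol in electronic energy, 17.6 kcal/mol in free energy: a correction of -1.1 kcal/mol. In the 117 reactions counted for this class the median correction is -1.6 kcal/mol, four in five from -2.6 kcal/mol to -0.8 kcal/mol; here it lies inside that range. For a further reaction of the class: its electronic barrier less 1.6 kcal/mol, margin 1.0 kcal/mol: enough in at least four of five counted reactions. For this reaction the median correction gives 17.1 kcal/mol, the computed barrier 17.6 kcal/mol: a gap of 0.5 kcal/mol, inside the margin.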